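Bromo member: `CC(C)[C:5]#[N+:7][O-:6].C[C:3]#[C:8]Br>>CC(C)[c:5]1[n:7][o:6][c:3](C)[c:8]1Br`

Trifluoromethyl member: `CC(C)[C:5]#[N+:7][O-:6].C[C:3]#[C:8]C(F)(F)F>>CC(C)[c:5]1[n:7][o:6][c:3](C)[c:8]1C(F)(F)F`

As drawn, from left to right, either reaction is a 1,3-dipolar cycloaddition of a nitrile oxide to an alkyne.

The single change between the two structures is the group on C8 of the alkyne: the bromo member carries a bromine atom there, the trifluoromethyl member a trifluoromethyl group. The other reactant is common to both members, a nitrile oxide in which C5 bears an isopropyl group and is triple-bonded to N7, with a positive formal charge on N7 and a negative one on its neighbour O6. In the alkyne, C3 and C8 are joined by a triple bond, and C3 bears a methyl group. In both members two bonds form, C5-C8 and O6-C3, and no bond is drawn as breaking. The triple bonds C8-C3 and C5-N7 are drawn as ring bonds of the product. The varied group stands directly on a reacting atom. C8 is one end of the new bond C5-C8. Each product is an isoxazole, whose five ring atoms run O6, N7, C5, C8, C3, with the bromine atom or the trifluoromethyl group on C8, between the carbons that carry the isopropyl and methyl groups.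

Gaps of 1.0 kcal/mol or less are left uncalled; all barriers here are electronic energies from one level, B3LYP-D3(BJ)/def2-SVP; a barrier means, for both members, the height above the separated molecules; the energies in both media rest on the geometries optimised in the gas phase. For the bromo member the barrier in the gas phase is 10.0 kcal/mol, for the trifluoromethyl member it is 5.6 kcal/mol; between the two lies a gap of 4.4 kcal/mol, the trifluoromethyl member being the lower. The barriers in a conductor-like polarizable continuum model of acetonitrile are 12.8 kcal/mol for the bromo member and 9.2 kcal/mol for the trifluoromethyl member; the gap is 3.6 kcal/mol, and the lower barrier is the trifluoromethyl member's. Going from the gas phase to the conductor-like model of acetonitrile, the barrier of the bromo member moves by +2.8 kcal/mol, that of the trifluoromethyl member by +3.6 kcal/mol; the gap between the two, counted as the trifluoromethyl member's barrier less the bromo member's, changes from -4.4 kcal/mol to -3.6 kcal/mol, by 0.8 kcal/mol. With 244 pairs of 171 reactions of this class counted, a barrier's move has a median size of 2.0 kcal/mol, a gap's move one of 0.4 kcal/mol, and eight of ten gaps move by no more than 0.9 kcal/mol; the order that is called in the gas phase, in 130 pairs, stands in the conductor-like model of acetonitrile in 107, is turned round in none and is too close to call in 23; this pair is one of those counted. Where a further pair of the class comes in, the gap in the conductor-like model of acetonitrile is estimated as the gap in the gas phase, plus or minus 0.9 kcal/mol in eight cases of ten; a single barrier is another matter: its median move, 2.0 kcal/mol, is at least twice the gap's, 0.4 kcal/mol; the 0.9 kcal/mol comes from the spread of the gaps' moves and says nothing of the error of the continuum model. Worked on this pair: a move of 0.8 kcal/mol, within the allowance of 0.9 kcal/mol; the order of the two holds, with the trifluoromethyl member the lower in the gas phase as in the conductor-like model of acetonitrile.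

How often such an estimate holds was counted on some computed cases of the class; for further cases it may hold less often.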